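In `COC(=O)C[C:1]#[N+:8][S-:6].C[Se][CH:4]=[CH2:2]>>COC(=O)C[C:1]1=[N:8][S:6][CH2:2][C@H:4]1[Se]C` two bonds have to be made, C1-C4 and S6-C2, and nothing has to be broken outright. C1-N8 is drawn as a triple bond on the left and as a double bond on the right, and C4-C2 drops to a single bond. No atom leaves either molecule: everything drawn on the left reappears in the product.

Start with the reacting end of `COC(=O)C[C:1]#[N+:8][S-:6]`, a chain of three atoms: C1, N8 and S6. C1 carries a methylene group, and that methylene group bears a methyl ester. N8 has the formal plus charge and S6 the formal minus charge. The two ends of this chain are C1 and S6, and these are the atoms that take up the new bonds.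

The other molecule, `[CH2:2]=[CH:4][Se]C`, offers two carbon atoms joined by a double bond. C4 carries the methylseleno group and one hydrogen, and C2 is the methylene end. As drawn, C1 bonds to C4, the carbon with the selenium group, and S6 bonds to C2, the methylene end.

The outcome is `COC(=O)C[C:1]1=[N:8][S:6][CH2:2][C@H:4]1[Se]C`. Its ring has five atoms: C1, N8, S6, C2 and C4. The nitrogen-sulfur bond is a single bond on both sides of the arrow, and in the ring as drawn no formal charge remains. C1 keeps the arm with the ester group and stands in the double bond to N8. C4 is now a stereocentre, bonded to C1, C2, the selenium atom and its hydrogen, and C2 is a methylene group between S6 and C4. Both new bonds belong to this one step, so a single saddle point connects the pair of molecules with the ring.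

Each number in a solvent rests on single points at the gas-phase geometries, in electronic energy at B3LYP-D3(BJ)/def2-SVP, and is set against the gas phase; the barrier is counted from the complex of the two partners; up to 0.5 kcal/mol counts as about the same. For this step the calculation gives a barrier of 13.6 kcal/mol in the gas phase. For acetonitrile, the conductor-like model raises the barrier by 2.0 kcal/mol; SMD raises it by 2.5 kcal/mol. For toluene, the conductor-like model raises the barrier by 1.0 kcal/mol; SMD raises it by 1.6 kcal/mol. In the conductor-like model the barrier comes out 1.0 kcal/mol higher in acetonitrile than in toluene. Charges are IAO charges. The labelled atoms are C1, N8 and S6 of the chain and C4 and C2 of the carbon pair; at them C1-C4 and S6-C2 form, C1-N8 is triple on the left and double on the right, and C4-C2 drops to a single bond. Signs aside, the labelled atoms bear about as much charge at the transition state as at the reactant end of the path. Take 100 steps computed alike whose labelled atoms bear about as much charge, signs aside, at the transition state: acetonitrile in the conductor-like model lowers the barrier in 48 of them, leaves it about the same in 35 and raises it in 17; this step is among the 17 with the higher barrier; in SMD acetonitrile raises this step's barrier.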